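How much does it cost this molecule to pass one hydrogen along its chain? The step as drawn is `C[Si](C)(C)C[C:5]#[N+:9][CH-:8]/[CH:6]=[CH:3]\[CH3:7]>>C[Si](C)(C)C/[CH:5]=[N:9]/[CH:8]=[CH:6]\[CH:3]=[CH2:7]`. As drawn, from left to right, this step is a [1,6] shift of hydrogen from a methyl group, cis to the dipole on the far carbon of the vinyl group, to the nitrile carbon of a C-vinyl nitrile ylide, giving a 2-azatriene.

Read the left side starting from the silicon. The trimethylsilyl group hangs on a methylene, and that methylene sits on the nitrile carbon C5. C5 has a triple bond to N9, which bears the formal plus charge. N9 is bonded to C8, which bears the formal minus charge. From C8 the chain runs on to C6, then through a double bond to C3, and ends at the methyl carbon C7, which holds H7. One bond forms, H7-C5, and one breaks, H7-C7. On the right side the formal charges are gone. C7-C3 rises to a double bond, C6-C8 rises to a double bond, C3-C6 drops to a single bond, and C5-N9 drops to a double bond.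

That leaves several open questions. How far is H7 from each of the two carbons at the saddle point? Has one of its two bonds come further than the other? How do the bonds of the chain stand at that point? Does H7 change its charge on the way across?

By bond order is meant the Wiberg bond order in the IAO basis, by charge the IAO charge, at B3LYP-D3(BJ)/def2-SVP. The optimised saddle structure has 1.44 Å for H7-C5 and 1.31 Å for H7-C7 at the transition state. Its bonds to hydrogen stand at H7-C5 with a bond order of 0.38 and H7-C7 with a bond order of 0.54. The two forming and breaking bonds have made 42% of their change in bond order on average, and at the transition state, H7-C7 and H7-C5 are about equally far along. Along the chain, the same structure has C7-C3 with a bond order of 1.27 at the transition state, C3-C6 with a bond order of 1.54 and C6-C8 with a bond order of 1.31. Between reactant and product, the saddle point is central, and along the path the bonds change in one stage. For the charge of the moving atom, the calculation has H7 with a charge of 0.13 e at the reactant end of the path and H7 with a charge of 0.12 e at the transition state.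

Now back to the cost. The level is ωB97M-V/def2-TZVP//B3LYP-D3(BJ)/def2-SVP in the gas phase, the energies are given in free energy (harmonic, 1 M) and a barrier is counted from the reactant at its lowest located minimum, unless something else is named. The climb to the saddle point comes out as a 14.3 kcal/mol barrier at ωB97M-V/def2-TZVP//B3LYP-D3(BJ)/def2-SVP in the gas phase, in free energy (harmonic, 1 M), above the reactant at its lowest located minimum. And where does the step end? It closes with a reaction energy of -26.5 kcal/mol at ωB97M-V/def2-TZVP//B3LYP-D3(BJ)/def2-SVP in the gas phase, in free energy (harmonic, 1 M), between the reactant and the product, each at its lowest located minimum.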